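`CC(=O)[N-:4]/[N+:5](C)=[N:3]/C(F)(F)F.CS[C:9]#[CH:7]`

Which bonds have to be made and broken between N3, N4, C7 and C9? Read them off the reaction as drawn: `CC(=O)[N-:4]/[N+:5](C)=[N:3]/C(F)(F)F.CS[C:9]#[CH:7]>>CS[C:9]1=[CH:7][N:4](C(C)=O)[N:5](C)[N:3]1C(F)(F)F`. As drawn, from left to right, this step is a 1,3-dipolar cycloaddition of an azimine to an alkyne.

Two bonds form, N3-C9 and N4-C7, and you will find no bond marked for outright cleavage: the other changes are changes of order. To see them, take the molecules one at a time. What does the azimine look like? It is an open chain of three nitrogen atoms, N4, N5 and N3. N4 bears an acetyl group and a formal negative charge, and a single bond joins it to N5 as drawn. The middle atom, N5, bears a methyl group and a formal positive charge. N3 bears a trifluoromethyl group, and a double bond joins it to N5.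

And the partner? It is a terminal alkyne with C9-C7 as its triple bond. C7 carries a hydrogen atom. C9 carries a sulfur atom, and that sulfur carries a methyl group.

Which end goes to which? N3, the atom with the trifluoromethyl group, takes C9, the carbon with the sulfur. N4, the atom with the acetyl group, takes C7, the carbon with the hydrogen. N3-N5 drops to a single bond, and C9-C7 becomes a double bond. At the saddle point the reacting atoms form a ring of five atoms.

What is new in the product? You now have a five-membered ring with its one double bond between the two carbons. The formal charges are gone, and each of the three nitrogen atoms carries three single bonds.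

On geometries from B3LYP-D3(BJ)/def2-SVP throughout: electronic energies in the gas phase, with barriers from the separated molecules.

14.9 kcal/mol at M06-2X/def2-TZVP, 14.5 kcal/mol at ωB97M-V/def2-TZVP: this step's barrier moves by -0.4 kcal/mol between the two.

The class's own record, 255 steps computed alike: a median move of -0.9 kcal/mol, eight of ten from -1.7 kcal/mol to -0.2 kcal/mol: this step lies inside that span.

The barrier at M06-2X/def2-TZVP with the class's median added came within 0.8 kcal/mol of the barrier at ωB97M-V/def2-TZVP in eight of ten or more of these steps: allow for as much on a next step of the class.

For this step the sum is 14.0 kcal/mol and the barrier at ωB97M-V/def2-TZVP 14.5 kcal/mol: 0.5 kcal/mol apart, within the allowance.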